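How much does the barrier of this step depend on the kind of calculation, and what do I allow for on a next step of its class?

Read the groups off the drawing, `COc1ccc([C:7]([O:9][CH2:6][CH:1]=[CH2:3])=[S:2])cc1>>COc1ccc([C:7](=[O:9])[S:2][CH2:3][CH:1]=[CH2:6])cc1`. As drawn, from left to right, this step is a concerted [3,3] rearrangement of an O-allylic thiono compound to the S-allylic thiolo compound. In the reactant, C7 carries a benzene ring with a methoxy group para to C7, and it holds the two heteroatoms: S2 by a double bond and O9 by a single bond. O9 carries the allyl chain. In that chain C6 is the methylene attached to oxygen, C1 is the carbon with one hydrogen, and C3 is the terminal methylene, double-bonded to C1. S2 and C3 share no bond in the reactant. At the saddle point the reacting atoms form a ring of six atoms, a boat. In the product, S2-C3 forms and O9-C6 breaks. C7-O9 rises to a double bond and S2-C7 drops to a single bond. C6-C1 rises to a double bond and C1-C3 drops to a single bond. C3 now bears the sulfur, and C6 is the terminal methylene.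

Counted from the reactant at its lowest located minimum: electronic energies, gas phase, geometries from B3LYP-D3(BJ)/def2-SVP throughout. -1.3 kcal/mol: by so much this step's barrier moves from M06-2X/def2-TZVP, 34.8 kcal/mol, to ωB97M-V/def2-TZVP, 33.5 kcal/mol. Among the 201 steps of its class computed alike the median move is -1.1 kcal/mol; between -1.5 kcal/mol and -0.6 kcal/mol lie eight of ten: this step lies inside that span. What carries over to a next step computed alike is the barrier at M06-2X/def2-TZVP plus the class's median, with an allowance of 0.5 kcal/mol, as an estimate of the barrier at ωB97M-V/def2-TZVP: in the class itself that held for eight of ten or more of the steps. With nothing added this step's barriers at M06-2X/def2-TZVP and at ωB97M-V/def2-TZVP lie 1.3 kcal/mol apart; the class's median added gives a sum of 33.7 kcal/mol, 0.2 kcal/mol away: within the allowance. This step is one of the 201 steps counted.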